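Start with the two molecules as drawn. The azide `CC(C)[N:1]=[N+:4]=[N-:5]` carries an isopropyl group on N1; N4 is the middle nitrogen with the formal positive charge, and N5 is the terminal nitrogen with the formal negative charge. The alkene `C[C:7]([N+](=O)[O-])=[CH2:2]` has an unsubstituted methylene end, C2, and a carbon, C7, that bears both a methyl group and a nitro group.

The product is `CC(C)[N:1]1[N:4]=[N:5][C@@:7](C)([N+](=O)[O-])[CH2:2]1`. Its ring has five members: N1, N4, N5, C7 and C2. Two new bonds are needed to close it. N1-C2 forms between the nitrogen with the isopropyl group and the methylene end. N5-C7 forms between the terminal nitrogen and the carbon with the nitro group. C2-C7 drops to a single bond, and so does N1-N4. C7 ends up with four different neighbours, so it is a stereocentre in the product.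

What is open? Does the ring close in one go, or is there a resting place on the way? Where on the path does the transition state lie? How high is it? And where do the two forming bonds stand at the points along the way?

The question of the path's shape comes up at once, and in the calculation the path runs in one stage. At the saddle point the reacting atoms form a ring of five atoms.

Two conventions are needed to follow the path. For the energies, barriers are counted from the complex of the two partners; unless something else is named they are given in electronic energy, in the gas phase, at B3LYP-D3(BJ)/def2-SVP. For the bonds, the bond orders are of Wiberg's kind, in the IAO basis.

Now to the reactant end. The things to look at are the two gaps that must close, from N1 to C2 and from N5 to C7, and the energy that goes with them. The computed path shows that at 3% of the stretch of the path in which the bonds change the electronic energy at B3LYP-D3(BJ)/def2-SVP in the gas phase is 7.4 kcal/mol above the complex of the two partners, with N1-C2 at 2.47 Å (bond order 0.08), N5-C7 at 2.74 Å (0.03).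

Next, where is the top? Measured along the same stretch, the transition state lies at 46% of the stretch of the path in which the bonds change. How is that place to be judged by the bonds themselves? Here judged by how far the bond changes have come, the transition state is early.

The same two contacts are worth a look at the top, each with its length and its bond order. In the optimised path at 46% of the stretch of the path in which the bonds change the electronic energy at B3LYP-D3(BJ)/def2-SVP in the gas phase is 17.4 kcal/mol above the complex of the two partners, with N1-C2 at 2.02 Å (bond order 0.41), N5-C7 at 2.26 Å (0.28).

Where does each of the two forming bonds reach the midpoint of its change? According to the bond orders along the path, N1-C2 is half changed at 51% of the stretch of the path in which the bonds change, and N5-C7 is half changed at 62% of that stretch.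

What remains is the height of the step, given at the level of the geometry and at a second level on the same geometry. The climb comes out as a barrier in electronic energy above the complex of the two partners at B3LYP-D3(BJ)/def2-SVP in the gas phase that comes to 17.4 kcal/mol. The single-point energy yields a barrier in electronic energy above the complex of the two partners at ωB97M-V/def2-TZVP//B3LYP-D3(BJ)/def2-SVP in the gas phase that comes to 20.2 kcal/mol.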